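Two paths leave one and the same molecule, `C[C@H:8]1[C:2](=O)[CH:4]=[C:6]1OC(F)(F)F`, and they part only at the end of the drawing. Its ring has four atoms. C2 carries the carbonyl oxygen, C8 carries the methyl group, and C6 carries the trifluoromethoxy group. C4 bears a hydrogen and is joined to C6 by the ring's double bond.

What has to be known at the outset is what each path does to these atoms. The Z-alkene path is drawn as `C[C@H:8]1[C:2](=O)[CH:4]=[C:6]1OC(F)(F)F>>C/[CH:8]=[C:6](\OC(F)(F)F)[CH:4]=[C:2]=O`, and the E-alkene path as `C[C@H:8]1[C:2](=O)[CH:4]=[C:6]1OC(F)(F)F>>C/[CH:8]=[C:6](/OC(F)(F)F)[CH:4]=[C:2]=O`. Set the two drawings side by side and the same bonds change. In each, C2-C8 breaks and the ring opens. In each, C6-C8 rises to a double bond, C2-C4 rises to a double bond, and C4-C6 drops to a single bond.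

The difference lies in the name of the new alkene. Across C6-C8, the Z-alkene has the methyl group and the trifluoromethoxy group on the same side, and the E-alkene has them on opposite sides.

That leaves three open questions. How far has the breaking bond come at each transition state? How high is each barrier? And what, if anything, sets the two transition states apart? The drawings answer none of these.

The measure for the breaking bond is its bond order, and the bond orders are of Wiberg's kind, in the IAO basis, at B3LYP-D3(BJ)/def2-SVP. Follow the Z-alkene path to its transition state: C2-C8 has covered 56% of the way to its product bond order at the Z-alkene transition state. Follow the E-alkene path in the same way: C2-C8 has covered 58% of the way to its product bond order at the E-alkene transition state.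

Those shares place the bond along each path, and the heights are still open. Before a height is named, its terms have to be plain: the setting, unless another is named: electronic energy, ωB97M-V/def2-TZVP//B3LYP-D3(BJ)/def2-SVP, the gas phase, with a barrier measured from the reactant at its lowest located minimum.

How high, then, does each path go from the one reactant? In the calculation, going from the Z-alkene path to the E-alkene path raises the barrier in electronic energy above the reactant at its lowest located minimum at ωB97M-V/def2-TZVP//B3LYP-D3(BJ)/def2-SVP in the gas phase by 3.2 kcal/mol, from 25.9 kcal/mol to 29.1 kcal/mol. On that gap, the Z-alkene path is favoured over the E-alkene path, of the paths computed.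

What can be read at the two transition states beside that gap? The breaking bond is the obvious thing to test, and side by side, the share of its change in bond order that C2-C8 has made at the Z-alkene transition state, 56%, and that at the E-alkene transition state, 58%, are about the same. Where does each transition state stand on its path? The transition state is central in both paths. What about the products, measured against the reactant? The reaction energy in electronic energy between the reactant and the product, each at its lowest located minimum at ωB97M-V/def2-TZVP//B3LYP-D3(BJ)/def2-SVP in the gas phase on the Z-alkene path, 0.6 kcal/mol, and that on the E-alkene path, 0.8 kcal/mol, are about the same.

One check remains for a careful reader: what does the geometry's own level give for the two barriers? The barrier in electronic energy above the reactant at its lowest located minimum at B3LYP-D3(BJ)/def2-SVP in the gas phase on the E-alkene path, 25.7 kcal/mol, is higher than that on the Z-alkene path, 22.2 kcal/mol.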